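What can be read off the drawings before any number is asked for? The hydrogen member is `C/[CH:3]=[C:1](/C)[CH:2]=[C:8](N)N`, and its product is `C[CH:3]1[C:8](N)(N)[CH:2]=[C:1]1C`. The amino member is `C/[C:1]([CH:2]=[C:8](N)N)=[C:3](/C)N`, and its product is `C[C:1]1=[CH:2][C:8](N)(N)[C:3]1(C)N`. In each reactant a chain of four carbons runs from C3 over C1 and C2 to C8. C8 carries two amino groups, C1 a methyl group, C3 a methyl group. The new bond C8-C3 forms, and each product is a ring of four carbons. C8-C2 drops to a single bond, C1-C2 rises to a double bond, and C1-C3 drops to a single bond. The one change sits on C3, an atom that takes part in the new bond: a hydrogen there in one member, an amino group in the other.

What would one make of that change from the structures alone? The forecaster reasoned that an amino group on a trigonal C3 would feed its lone pair into the chain and stabilise the reactant. It reasoned that this help would be largely gone once C3 turns tetrahedral, a price that the hydrogen member would be spared. The forecaster thought that three nitrogen lone pairs and a methyl group around the new bond would repel one another. It argued that donors at both termini would offer nothing to ease the closure. The forecaster expected the twisting and the pyramidalisation to be common to both members. The hydrogen member was therefore expected to have the lower barrier, by a moderate margin.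

Before any energy, what has to be known is how it is counted: what follows is electronic energy at B3LYP-D3/TZVP in the gas phase wherever nothing else is named, with each barrier counted from the reactant as the data set optimised it on its own. The energies are the RGD1 data set's own, at B3LYP-D3/TZVP; the set assigned each saddle point to its reaction with a trained classifier and reports no path followed from any of them at a DFT level; bond orders and charges are ours, at B3LYP-D3(BJ)/def2-SVP on the data set's geometries. On which member has which barrier, the blind forecast that the hydrogen member would have the lower barrier does not hold: the barrier in electronic energy at B3LYP-D3/TZVP in the gas phase (above the reactant as the data set optimised it on its own) for the hydrogen member, 47.7 kcal/mol, is higher than that for the amino member, 41.0 kcal/mol. Set from one member to the other, the barrier in electronic energy at B3LYP-D3/TZVP in the gas phase (above the reactant as the data set optimised it on its own) of the amino member lies 6.7 kcal/mol below that of the hydrogen member. As to the size of the gap: the blind forecast of 3.0 kcal/mol for the gap by which the hydrogen member would lie below the other, both barriers taken in electronic energy at B3LYP-D3/TZVP in the gas phase (above the reactant as the data set optimised it on its own), came out 9.7 kcal/mol too large.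

How do the two saddle points look? In both, the reacting atoms form a ring of four atoms. The group that was changed stands on C3. The bond to ask about is C8-C3, and in the optimised structures C8-C3 at the transition state of the hydrogen member, 2.23 Å, is longer than that bond at the transition state of the amino member, 2.18 Å. Where does each saddle point stand between its two sides? The transition state is central in both members. What remains to be known is what the closure comes to on the product side, and the calculation answers that the reaction energy in electronic energy at B3LYP-D3/TZVP in the gas phase (between the molecules of the two sides, each as the data set optimised it on its own) for the hydrogen member, 22.2 kcal/mol, and that for the amino member, 22.3 kcal/mol, are about the same.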